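The ring of `C[c:8]1[n:6][n:9][cH:11][n:5][n:7]1` has six atoms, four nitrogens and two carbons. C8 carries a methyl group and stands between N6 and N7. C11, the other ring carbon, carries hydrogen and stands between N9 and N5. In `[CH2:3]=[C:2](C)C(F)(F)F` the double bond joins C2 to C3. C2 carries a methyl group and a trifluoromethyl group, and C3 is a bare methylene end.

What has to change? Two bonds form, C8-C2 and C11-C3, and a bicyclic product closes. C2-C3 drops to a single bond. C8-N6, C8-N7, N9-C11 and N5-C11 each drop to a single bond, and N6-N9 and N7-N5 each rise to a double bond. The whole step is written `C[c:8]1[n:6][n:9][cH:11][n:5][n:7]1.C[C:2](C(F)(F)F)=[CH2:3]>>C[C@:8]12[N:6]=[N:9][C@H:11]([N:5]=[N:7]1)[CH2:3][C@:2]2(C)C(F)(F)F`.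

What barrier might such a pair face? The forecaster reasoned that the ring was strongly short of electrons. It expected the trifluoromethyl group on C2 to drain the double bond as well, with the methyl group giving back only a little. Both partners would then be poor in electrons, so the orbital gap should be wide and the charge transfer should be weak. The forecaster inferred a figure for the barrier from this.

Which bond should move sooner? The forecaster argued that C3 and C11 carried no substituent and would be the easier pair to bring into contact. It expected C2 and C8 to be slower to meet, since each bore a methyl group and C2 a trifluoromethyl group as well. The forecaster expected C11-C3 to change before C8-C2.

What shape should the path have? The forecaster expected one transition state, one stage and no intermediate. It concluded that the transition state should be central, midway between reactants and adduct.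

Now the path itself, from the reactant end. What follows is electronic energy at B3LYP-D3(BJ)/def2-SVP in the gas phase wherever nothing else is named, with each barrier counted from the complex of the two partners. The bond orders are of Wiberg's kind, in the IAO basis. The atoms to watch are C8, C2, C11 and C3. Where do they stand near the start of the stretch? At 2% of the stretch of the path in which the bonds change the electronic energy at B3LYP-D3(BJ)/def2-SVP in the gas phase is 9.8 kcal/mol above the complex of the two partners, with C8-C2 at 2.80 Å (bond order 0.04), C11-C3 at 2.55 Å (0.06).

How high is the top of the path? The transition state carries a 21.5 kcal/mol barrier in electronic energy above the complex of the two partners at B3LYP-D3(BJ)/def2-SVP in the gas phase. Beside it stands a 24.4 kcal/mol barrier in electronic energy above the complex of the two partners at ωB97M-V/def2-TZVP//B3LYP-D3(BJ)/def2-SVP in the gas phase. The blind forecast of 27.0 kcal/mol for the barrier in electronic energy above the complex of the two partners at B3LYP-D3(BJ)/def2-SVP in the gas phase was 5.5 kcal/mol too high.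

Where does that transition state lie along the stretch? The transition state comes at 50% of the stretch of the path in which the bonds change. The blind forecast that the transition state would be central does not hold: judged by how far the bond changes have come, the transition state is early.

What do the same two distances look like on the product side of the saddle point? At 73% of the stretch of the path in which the bonds change the electronic energy at B3LYP-D3(BJ)/def2-SVP in the gas phase is 12.5 kcal/mol above the complex of the two partners, with C8-C2 at 2.13 Å (bond order 0.57), C11-C3 at 1.71 Å (0.80).

How do C8-C2 and C11-C3 compare across the stretch? C8-C2 is half changed at 63% of the stretch of the path in which the bonds change. C11-C3 is half changed at 52% of that stretch. As to the sequence, the blind forecast that C11-C3 would change before C8-C2 along the path has the numbers leaning its way: they put C11-C3 ahead, though not by enough on every measure for a firm call.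

One question remains: how many stages does the path have? The forecast that the path would run in one stage holds: the path runs in one stage.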